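`C[Si](C)(C)/[CH:8]=[CH:2]\[CH2:4][O:3][C:9]#[N:1]>>C[Si](C)(C)[C@@H:8]([CH:2]=[CH2:4])[N:1]=[C:9]=[O:3]`

`CC(C)O/[CH:8]=[CH:2]\[CH2:4][O:3][C:9]#[N:1]>>CC(C)O[C@@H:8]([CH:2]=[CH2:4])[N:1]=[C:9]=[O:3]`

Taken from left to right as drawn, the one reaction is a [3,3]-sigmatropic rearrangement of an allylic cyanate or thiocyanate to an isocyanate or isothiocyanate and so is the other.

Notes to self on this pair. One thing differs between the two structures: the group on C8, trimethylsilyl in the trimethylsilyl member and isopropoxy in the isopropoxy member. On the left-hand side each member is an open chain: the group, then C8 double-bonded to C2, C2 single-bonded to C4, C4 bonded to O3, O3 bonded to C9, and a triple bond from C9 to N1. On the right-hand side each member is an isocyanate, with N1 on C8 and C4 as a methylene end. The drawing changes in the same way for both members. N1-C8 is a new bond, and O3-C4 is lost. C2-C8 drops to a single bond, and C4-C2 rises to a double bond. C9-O3 rises to a double bond, and N1-C9, triple on the left, is drawn double on the right. The changed group sits on C8 on both sides, an atom whose bonds change. On the left C8 is an alkene carbon carrying the group and one hydrogen; on the right it is a stereocentre carrying the group, one hydrogen, N1 and C2.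

Structures are not part of the comparison: reactants and products are those optimised at B3LYP-D3(BJ)/def2-SVP for both levels; lower means more negative or less positive, and a lower member is named only where the two differ by more than 1.0 kcal/mol; both reaction energies are defined alike: the difference between the reactant and the product, each at its lowest located minimum, with the left-hand side subtracted; the reaction energies compared are electronic ones, for the gas phase.

At B3LYP-D3(BJ)/def2-SVP the trimethylsilyl member shows a reaction energy of -30.4 kcal/mol, the isopropoxy member one of -25.0 kcal/mol, so that the trimethylsilyl member lies 5.4 kcal/mol lower.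

For the reaction energy at ωB97M-V/def2-TZVP the calculation returns -26.8 kcal/mol for the trimethylsilyl member and -23.0 kcal/mol for the isopropoxy member, so that the trimethylsilyl member lies 3.8 kcal/mol lower.

The difference, the isopropoxy member's reaction energy less the trimethylsilyl member's, is itself a reaction energy: that of a formal exchange, the isopropoxy member's reaction run forwards and the trimethylsilyl member's run backwards.

The step from B3LYP-D3(BJ)/def2-SVP to ωB97M-V/def2-TZVP changes the reaction energy of the trimethylsilyl member by +3.6 kcal/mol and that of the isopropoxy member by +2.0 kcal/mol; that takes the difference from +5.4 kcal/mol to +3.8 kcal/mol: a change of 1.6 kcal/mol.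

For 206 pairs from 148 reactions of the class, signs aside, the median is 4.2 kcal/mol for a reaction energy's shift and 0.5 kcal/mol for a difference's change, and 1.3 kcal/mol bounds the change in eight pairs out of ten; for the 152 pairs that can be ranked at B3LYP-D3(BJ)/def2-SVP, the ranking at ωB97M-V/def2-TZVP is the same in 146, reversed in none and too close to call in 6; this pair is part of that count.

For a pair of the class that was not counted, no correction is applied: the difference at B3LYP-D3(BJ)/def2-SVP is taken over at ωB97M-V/def2-TZVP, and eight times out of ten that misses by 1.3 kcal/mol or less; of the 152 ranked pairs the ranking survives in 146; one reaction energy alone shifts by 4.2 kcal/mol in the median, at least double the 0.5 kcal/mol of a difference; agreement between the two settings is counted; the accuracy of either level is a separate matter.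

For this pair the rule is off by 1.6 kcal/mol, a miss outside the 1.3 kcal/mol that covers eight pairs in ten; the trimethylsilyl member stays the lower member, at B3LYP-D3(BJ)/def2-SVP and at ωB97M-V/def2-TZVP.

How often such an estimate holds was counted on some computed cases of the class; for further cases it may hold less often.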